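`CC(=O)O/[CH:5]=[CH:9]/[CH2:6][SiH2:1]C`

Si1-C5 has to form and Si1-C6 has to break in `CC(=O)O/[CH:5]=[CH:9]/[CH2:6][SiH2:1]C>>CC(=O)O[C@@H:5]([SiH2:1]C)[CH:9]=[CH2:6]`. The step drawn here, read from left to right, is a 1,3-silyl shift of an allylsilane. The reactant is an acetate ester of an enol: the ester oxygen sits on C5, and C5 carries one hydrogen and a double bond to C9. C9 carries one hydrogen and is joined to C6, a methylene carbon. C6 bears Si1, and Si1 carries a methyl group and two hydrogens. The drawing places the ester oxygen and C6 trans across the double bond. The product is also an acetate ester, with Si1 now on C5. C5 is a stereocentre as drawn, and its four partners are the ester oxygen, Si1, C9 and one hydrogen. C9-C5 drops to a single bond, and C6-C9 rises to a double bond. C6 is now a methylene end, and C9 and C6 form a vinyl group on C5. The geometries come from B3LYP-D3(BJ)/def2-SVP and stay the same at both levels; by reaction energy is meant the difference between the reactant and the product, each at its lowest located minimum; all energies are electronic energies in the gas phase. For this step the calculation gives a reaction energy of 6.7 kcal/mol at B3LYP/def2-SVP and of 5.4 kcal/mol at B3LYP-D3(BJ)/def2-SVP; that is a shift of -1.3 kcal/mol. Over 227 counted steps of this class, the shift has a median of -2.0 kcal/mol, eight of ten from -2.8 kcal/mol to -0.7 kcal/mol; this step is among those counted and lies inside that span. On a further step of the class, the class's rule gives its reaction energy at B3LYP-D3(BJ)/def2-SVP as the one at B3LYP/def2-SVP less 2.0 kcal/mol, usually to within 1.3 kcal/mol, that span's farthest reach from its median; what the margin covers is the shift's spread among the counted steps, not the error of either level. This step by the rule: 6.7 kcal/mol less 2.0 kcal/mol comes to 4.7 kcal/mol; the value computed at B3LYP-D3(BJ)/def2-SVP is 5.4 kcal/mol, a gap of 0.7 kcal/mol, inside the margin.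

How often such an estimate holds was counted on some computed cases of the class; for further cases it may hold less often.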